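What sits on the reacting atoms? Read it off the reaction as drawn, `CCC[C:6]#[N+:3][CH-:4][C:8]1=[C:7]([CH3:9])CCC1>>CCC/[CH:6]=[N:3]/[CH:4]=[C:8]1/CCC[C:7]1=[CH2:9]`: a propyl chain stands on C6, and the methyl carbon C9, which carries H9, stands on C7. The step drawn here, read from left to right, is a [1,6] shift of hydrogen from a methyl group, cis to the dipole on the far carbon of the vinyl group, to the nitrile carbon of a C-vinyl nitrile ylide, giving a 2-azatriene.

Now look closely at the reactant, and you will see how the atoms are linked. C6 is triply bonded to N3, which bears the positive charge. N3 is joined to C4, a carbon with one hydrogen and the negative charge. C4 is bonded to C8, and C8 is double-bonded to C7. The ring of the reactant has five members, three of them methylene groups.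

What changes on your way to the product? The C9-H9 bond breaks, and the new H9-C6 bond forms. The C8-C4 bond rises to a double bond, the C7-C8 bond drops to a single bond, and the C9-C7 bond rises to a double bond, which leaves C9 as a methylene end. And the nitrogen? N3 is neutral in the product, with a double bond to C6.

The barriers told here are electronic energies, all at B3LYP-D3(BJ)/def2-SVP; the geometries are those optimised in the gas phase, and a solvent model enters by single-point energies on them; each barrier stands above the reactant at its lowest located minimum. This step has a barrier of 15.2 kcal/mol in a conductor-like polarizable continuum model of acetonitrile and one of 16.0 kcal/mol in the SMD (solvation model based on density) continuum model of acetonitrile, and the shift is +0.8 kcal/mol. Across the 166 steps counted in this class, the shifts centre on a median of +0.6 kcal/mol, with eight of ten inside +0.5 kcal/mol to +0.8 kcal/mol; this step is one of the counted; it lies at the upper edge of that span. With a further step of the class in view, the barrier in the conductor-like model of acetonitrile plus 0.6 kcal/mol serves as the estimate of the one in the SMD model of acetonitrile; that estimate has a margin of 0.2 kcal/mol, the farthest that the span runs from its median; what the margin covers is the shift's spread among the counted steps, not a model's error. For the step at hand, 15.2 kcal/mol plus 0.6 kcal/mol gives 15.8 kcal/mol; in the SMD model of acetonitrile the calculation finds 16.0 kcal/mol, and that leaves 0.2 kcal/mol, inside the margin; the barrier in the conductor-like model of acetonitrile, left as it is, lies 0.8 kcal/mol from the value computed in the SMD model of acetonitrile.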